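How does a six-membered ring with three nitrogens trade two of them for the two carbons of an alkyne?

Start at the reactant end, with the reaction as drawn: `NC(=O)[c:2]1nc[cH:1][n:7][n:3]1.Clc1ccc(C[C:5]#[CH:9])cc1>>NC(=O)[c:2]1nc[cH:1][c:5](Cc2ccc(Cl)cc2)[cH:9]1.[N:7]#[N:3]`.

On the left stands `NC(=O)[c:2]1nc[cH:1][n:7][n:3]1`, a six-membered ring with a carboxamide group on C2. Going round the ring from C2, there is N3, then N7, then C1, which carries a hydrogen; from C1 the ring returns to C2 through a carbon and a nitrogen. Its partner is `[CH:9]#[C:5]Cc1ccc(Cl)cc1`, an alkyne with a hydrogen on C9 and, on C5, a methylene group that holds the chlorophenyl ring.

Now read the two sides against each other. Two bonds must form, C2-C9 and C1-C5, and two must break, C2-N3 and N7-C1. That sets N3 and N7 free, still bonded to each other, as `[N:7]#[N:3]`. C5 and C9 then stand in the ring of `NC(=O)c1cc(Cc2ccc(Cl)cc2)ccn1`, in the places that N7 and N3 held.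

As drawn, from left to right, this step is a Diels-Alder reaction of a triazine or pyridazine with an alkyne in which dinitrogen leaves in the same kinetic step. From the saddle point the path followed at this level leads down to the aromatic ring and dinitrogen and passes the bicyclic adduct's geometry without stopping at a minimum.

Unless something else is named, an energy here is an electronic energy at B3LYP-D3(BJ)/def2-SVP in the gas phase and a barrier is counted from the complex of the two partners. Bond orders are Wiberg bond orders in the IAO basis.

Keep an eye on four pairs of atoms: C2 and C9, C1 and C5, C2 and N3, N7 and C1. In the calculation, the point at 1% of the stretch of the path in which the bonds change has an electronic energy at B3LYP-D3(BJ)/def2-SVP in the gas phase of 16.9 kcal/mol above the complex of the two partners, with 2.45 Å for C2-C9 (bond order 0.09), 2.56 Å for C1-C5 (0.08), 1.35 Å for C2-N3 (1.37), 1.34 Å for N7-C1 (1.43).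

Where on the way does the transition state lie? The transition state is reached at 17% of the stretch of the path in which the bonds change. The computed climb to it comes out as a barrier of 26.1 kcal/mol at B3LYP-D3(BJ)/def2-SVP in the gas phase, in electronic energy, above the complex of the two partners. Beside that stands a barrier of 26.2 kcal/mol at ωB97M-V/def2-TZVP//B3LYP-D3(BJ)/def2-SVP in the gas phase, in electronic energy, above the complex of the two partners.

How far have the bonds come at that saddle point? Early or late is judged here by the bond orders: on average the four forming and breaking bonds have come 20% of their way at the transition state (early under 40%, late over 60%), which makes it early; the place on the way, in per cent of the stretch, is a second measure.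

Do C2-C9 and C1-C5 change together or one after the other? Along the path C2-C9 and C1-C5 change together. And which of the two has come further at the transition state? C2-C9 and C1-C5 are about equally far along at the transition state.

How do these two bonds stand against C2-N3 and N7-C1? Along the path C2-C9 changes before C2-N3, and along the path C1-C5 changes before N7-C1.

Now the two bonds at C2, C2-C9 and C2-N3: C2-C9 has made half of its change by 29% of the stretch of the path in which the bonds change, and C2-N3 has made half of its change by 63% of that stretch. Likewise for the two bonds at C1, C1-C5 and N7-C1: C1-C5 has made half of its change by 31% of that stretch, and N7-C1 has made half of its change by 66% of that stretch.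

The path runs in two stages through a single transition state, with no minimum between them.

Take the same four pairs of atoms once more, C2 and C9, C1 and C5, C2 and N3, N7 and C1. In the calculation, the point at 100% of the stretch of the path in which the bonds change has an electronic energy at B3LYP-D3(BJ)/def2-SVP in the gas phase of 64.9 kcal/mol below the complex of the two partners, with 1.41 Å for C2-C9 (bond order 1.32), 1.41 Å for C1-C5 (1.32), 2.37 Å for C2-N3 (0.07), 2.36 Å for N7-C1 (0.07).

The point at 100% of that stretch is not the path's end: its energy stands 34.3 kcal/mol above the minimum at the product end of the path. The calculation gives a -99.2 kcal/mol reaction energy at B3LYP-D3(BJ)/def2-SVP in the gas phase, in electronic energy, between the minima at the two ends of the path.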